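Here is the step, and you start with the groups on its reacting atoms: `CS[C:9](=[S:8])[O:1][C:6]1([CH:5](C)C)CCC1>>CS[C:9]([SH:8])=[O:1].C[C:5](C)=[C:6]1CCC1`. The step drawn here, read from left to right, is a Chugaev elimination. What sits at C5? You find two methyl groups and the hydrogen H5, and C5 is bonded to C6. What sits at C6? You find O1, C5 and two methylene carbons, and C6 belongs to a cyclobutane ring. And at C9? That carbon carries O1, the doubly bonded S8 and a methylthio group. The left side is this single molecule, `CS[C:9](=[S:8])[O:1][C:6]1([CH:5](C)C)CCC1`. What stands on the right? You have two molecules. One is `CS[C:9](=[O:1])[SH:8]`, where C9 bears O1 as a double-bonded oxygen, S8 with the former H5 on it, and the methylthio group. The other is the alkene `C[C:5](C)=[C:6]1CCC1`, where C5 bears the two methyl groups and C6 is a member of the cyclobutane ring. Which bonds are new, and which are gone? H5 passes from C5 to S8: H5-S8 forms and H5-C5 breaks. C6-O1 breaks as well. O1-C9 rises to a double bond, C9-S8 drops to a single bond, and C5-C6 rises to a double bond. At the transition state, the reacting atoms form a ring of six atoms. The comparison is of electronic energies in the gas phase; one set of geometries, optimised at B3LYP-D3(BJ)/def2-SVP, serves both levels; by reaction energy is meant the difference between the separate, relaxed molecules of the two sides. This step's reaction energy is 13.4 kcal/mol at B3LYP-D3(BJ)/def2-SVP and 12.6 kcal/mol at ωB97M-V/def2-TZVP: a shift of -0.8 kcal/mol. Over 224 counted steps of this class, the shift has its median at -2.2 kcal/mol; -3.4 kcal/mol to -0.6 kcal/mol holds eight of ten; this step is among those counted and lies inside that span. As to a further step of the class, the class's rule gives that step's reaction energy at ωB97M-V/def2-TZVP as the one at B3LYP-D3(BJ)/def2-SVP less 2.2 kcal/mol, give or take 1.6 kcal/mol, that span's farthest reach from its median; such a margin covers the move from one level to the other and says nothing of the error left at the second; the margin, 1.6 kcal/mol, is more than half of the median's 2.2 kcal/mol: the rule tells which way the reaction energy shifts rather than by how much. On this step: 13.4 kcal/mol less 2.2 kcal/mol gives 11.2 kcal/mol, against 12.6 kcal/mol at ωB97M-V/def2-TZVP; the difference, 1.4 kcal/mol, is inside the margin; the rule aside, only 0.8 kcal/mol separates the value at B3LYP-D3(BJ)/def2-SVP from the value at ωB97M-V/def2-TZVP: the estimate lies further off than that.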